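`C/[N:5]=[CH:1]/[CH:6]=[C:7](/c1ccc([N+](=O)[O-])cc1)[CH3:4]>>C[NH:5]/[CH:1]=[CH:6]\[C:7](c1ccc([N+](=O)[O-])cc1)=[CH2:4]`

`C/[N:5]=[CH:1]/[CH:6]=[C:7](/c1cccc([N+](=O)[O-])c1)[CH3:4]>>C[NH:5]/[CH:1]=[CH:6]\[C:7](c1cccc([N+](=O)[O-])c1)=[CH2:4]`

The pair shown is made of two reactions of a single class: each time, from left to right as drawn, a [1,5] sigmatropic shift of hydrogen from a methyl group, cis to the imine carbon and facing the lone pair of nitrogen, to the nitrogen of a 1-azadiene, giving a dienamine.

Same in both: the labelled chain N5, C1, C6, C7, a methyl group on N5, and a nitrophenyl ring on C7. The labels mean the same thing in each reaction, which lets me treat the bond changes once.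

Left-hand side of the 4-nitrophenyl member and of the 3-nitrophenyl member: N5 is doubly bonded to C1, C7 is doubly bonded to C6, and C4 is a methyl carbon on C7 that bears H4. Right-hand side of each: a dienamine, with N5 bearing a hydrogen and C4 as a methylene end on C7.

Bonds, for both reactions: H4-N5 forms and H4-C4 breaks. C4-C7 rises to a double bond, and so does C6-C1. C7-C6 drops to a single bond, and so does C1-N5.

The one changed group is the nitrophenyl ring, through the place of its nitro group. The ring stands directly on C7, one of the atoms whose bonds change. The nitro group stands on the ring, away from the changing bonds. In the 4-nitrophenyl member, its ring carbon is para to the ring carbon bonded to C7. In the 3-nitrophenyl member, its ring carbon is meta to that carbon. Each placement is the same on the left-hand and right-hand sides.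

One definition serves both members: right-hand side less left-hand side, taken between the reactant and the product, each at its lowest located minimum; structures are not part of the comparison: reactants and products are those optimised at B3LYP-D3(BJ)/def2-SVP for both levels; the four reaction energies are electronic energies, computed for the gas phase; a difference of 1.0 kcal/mol or less is too close to call; above that, the lower reaction energy is the more negative or less positive one.

The 4-nitrophenyl member has a reaction energy of 3.6 kcal/mol at B3LYP/def2-SVP, the 3-nitrophenyl member one of 2.5 kcal/mol; the two differ by 1.1 kcal/mol, with the 3-nitrophenyl member the lower.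

At B3LYP-D3(BJ)/def2-SVP the 4-nitrophenyl member shows a reaction energy of 1.9 kcal/mol, the 3-nitrophenyl member one of 2.0 kcal/mol: too close to call, the difference being 0.1 kcal/mol.

Run the 3-nitrophenyl member's reaction forwards and the 4-nitrophenyl member's backwards, on paper: the energy of that exchange is the 3-nitrophenyl member's reaction energy less the 4-nitrophenyl member's.

The 4-nitrophenyl member's reaction energy shifts by -1.7 kcal/mol between B3LYP/def2-SVP and B3LYP-D3(BJ)/def2-SVP; the 3-nitrophenyl member's shifts by -0.5 kcal/mol; with its sign, the difference is -1.1 kcal/mol before and +0.1 kcal/mol after the change, 1.2 kcal/mol apart.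

From 135 reactions of this class 163 pairs were formed and counted: 0.3 kcal/mol is the median size of a difference's change, 0.5 kcal/mol that of a reaction energy's shift; in eight pairs out of ten the change is 1.1 kcal/mol or less; ranking is possible at B3LYP/def2-SVP for 123 pairs: at B3LYP-D3(BJ)/def2-SVP the ranking comes out the same in 104, opposite in none, too close to call in 19; this pair was itself counted for the class.

On a further pair from this class, the difference at B3LYP/def2-SVP is kept as the estimate at B3LYP-D3(BJ)/def2-SVP, with 1.1 kcal/mol either way covering eight cases out of ten; in 104 of the 123 ranked pairs the lower member stays the same; a difference changes by 0.3 kcal/mol in the median, a reaction energy on its own shifts by 0.5 kcal/mol: more, though not twice as much; the accuracy of either level is not what these counts test.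

This pair's own difference changes by 1.2 kcal/mol between the two settings, outside the rule's 1.1 kcal/mol; and a ranking is possible at B3LYP/def2-SVP (the 3-nitrophenyl member lower) but not at B3LYP-D3(BJ)/def2-SVP.

How often such an estimate holds was counted on some computed cases of the class; for further cases it may hold less often.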